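The first thought on seeing `CC[C:2]1=[CH:5][CH:9]=[CH:7][C@@H:4]1[B:1](C)C>>CC[C@@:2]1([B:1](C)C)[CH:5]=[CH:9][CH:7]=[CH:4]1` is of the boron. On the left B1 sits on C4, a ring carbon that also carries a hydrogen; on the right it sits on C2, the ring carbon that carries the ethyl group. Both sides show a five-membered carbon ring with two double bonds, and the boron keeps its two methyl groups. So B1-C2 forms and B1-C4 breaks. Around the ring, C2-C5 drops to a single bond and C9-C7 drops to a single bond, while C4-C7 rises to a double bond and C5-C9 rises to a double bond. As drawn, from left to right, this step is a [1,5]-sigmatropic shift of a boryl group around a cyclopentadiene ring.

Three things have to be known about this step: how high its barrier is, how long the two boron-carbon bonds are at the saddle point, and where that saddle point stands between the two ends. The forecaster reasoned that the empty p orbital on boron could interact with the ring pi system at the transition state. That contact should let boron bridge C2 and C4 in a three-centre arrangement as the ring pi electrons reorganize. The forecaster concluded that the barrier would be much lower than for a carbon or hydrogen group making the same shift. The two methyl groups on boron were expected to add only a small penalty. A bridged structure should hold boron at roughly equal distance from both carbons. The forecaster expected both bonds to be stretched beyond a normal boron-carbon single bond. The forecaster pictured an essentially central transition state.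

What does the ruler say? The yardstick comes from the two minima, with B1-C4 measuring 1.61 Å at the reactant end of the path and B1-C2 measuring 1.63 Å at the product end of the path. At the saddle point the new bond shows B1-C2 measuring 1.79 Å at the transition state. The forecast of 1.95 Å for B1-C2 is 0.16 Å longer than the calculated value. The bond being given up shows B1-C4 measuring 1.81 Å. For that bond, the forecast of 1.88 Å for B1-C4 is 0.07 Å longer than the calculated value and counts as a hit.

How much bonding goes with those distances? The next measure goes beyond the ruler: the bond orders are of Wiberg's kind, in the IAO basis and the charges are IAO charges, at B3LYP-D3(BJ)/def2-SVP. Boron's two contacts at the saddle point come to a B1-C2 bond order of 0.54 at the transition state and a B1-C4 bond order of 0.51. What is the ring doing meanwhile? The two bonds drawn double on the left stand at a C2-C5 bond order of 1.24 and a C9-C7 bond order of 1.42. The two bonds drawn double on the right stand at a C4-C7 bond order of 1.31 and a C5-C9 bond order of 1.48.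

Has charge moved on the way up? On boron the calculation has B1 with a charge of 0.35 e at the reactant end of the path, then B1 with a charge of 0.27 e at the transition state. The carbon it leaves shows C4 with a charge of -0.24 e at the reactant end of the path, then C4 with a charge of -0.19 e at the transition state. The carbon receiving it shows C2 with a charge of 0.02 e at the reactant end of the path, then C2 with a charge of -0.04 e at the transition state.

How far along the path does all this lie? Counted between the two ends, B1-C2 stands at 60% of its change in bond order. B1-C4 stands at 51% of its change in bond order. The two forming and breaking bonds have made 55% of their change in bond order on average. On its position along the path, the blind forecast that the transition state would be central holds: the transition state is central. Back on the ruler, B1-C2 at the transition state, 1.79 Å, and B1-C4, 1.81 Å, are about the same.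

That leaves the energy, and its terms have to be fixed ahead of any height: the level is ωB97M-V/def2-TZVP//B3LYP-D3(BJ)/def2-SVP in the gas phase and the energies are given in electronic energy, unless something else is named; a barrier is counted from the minimum at the reactant end of the path. What separates the two ends? The calculation assigns the step a reaction energy of 2.8 kcal/mol in electronic energy between the minima at the two ends of the path at ωB97M-V/def2-TZVP//B3LYP-D3(BJ)/def2-SVP in the gas phase. Does the surrounding medium move the climb? Going from the gas phase to the SMD (solvation model based on density) continuum model of toluene at B3LYP-D3(BJ)/def2-SVP, in electronic energy, moves the barrier, counted from the reactant at its lowest located minimum, by 0.3 kcal/mol, which counts as about the same. Going from the gas phase to the SMD (solvation model based on density) continuum model of acetonitrile at B3LYP-D3(BJ)/def2-SVP, in electronic energy, moves the barrier, counted from the reactant at its lowest located minimum, by 0.5 kcal/mol, which counts as about the same. And does the answer hang on the functional? The barrier in electronic energy above the minimum at the reactant end of the path in the gas phase, always with the saddle point and the minima on both sides as optimised at B3LYP-D3(BJ)/def2-SVP, comes to 6.6 kcal/mol at B3LYP-D3(BJ)/def2-SVP, 5.2 kcal/mol at M06-2X/def2-TZVP, 6.0 kcal/mol at ωB97X-D/def2-SVP, 6.9 kcal/mol at ωB97X-D/def2-TZVP and 5.9 kcal/mol at ωB97M-V/def2-TZVP. The blind forecast of 12.0 kcal/mol for the barrier in electronic energy above the minimum at the reactant end of the path at ωB97M-V/def2-TZVP//B3LYP-D3(BJ)/def2-SVP in the gas phase lies 6.1 kcal/mol over the calculated value.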